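`c1ccc([C:8]#[N+:4][S-:6])cc1.Fc1c(F)c(F)c([CH:3]=[CH2:7])c(F)c1F`

Two bonds have to be made, C8-C7 and S6-C3, and none has to be broken, in the reaction `c1ccc([C:8]#[N+:4][S-:6])cc1.Fc1c(F)c(F)c([CH:3]=[CH2:7])c(F)c1F>>Fc1c(F)c(F)c([C@H:3]2[S:6][N:4]=[C:8](c3ccccc3)[CH2:7]2)c(F)c1F`. On the left stands a chain of three atoms: C8 carries the phenyl ring and is triply bonded to N4, which bears a formal positive charge, and N4 is joined to S6, which bears a formal negative charge. The other partner is a vinyl group on a pentafluorophenyl ring: C3 is the carbon of the double bond that is attached to this ring and carries one hydrogen, and C7 is the methylene end. The new bonds join the two ends of the chain to the two carbons of the double bond, C8 to C7 and S6 to C3. C7-C3 drops to a single bond. C8-N4 is drawn triple on the left and double on the right. The right side carries no formal charges. It holds a five-membered ring beside its two six-membered rings. The step drawn here, read from left to right, is a 1,3-dipolar cycloaddition of a nitrile sulfide to an alkene.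

Three things stay open: where the transition state lies along the path, how high it stands, and how far the forming bonds have come there. Here the level is B3LYP-D3(BJ)/def2-SVP in the gas phase, energies are told in electronic energy and a barrier is measured from the complex of the two partners, save where something else is named. By bond order is meant the Wiberg bond order in the IAO basis.

Where does the transition state lie? 34% of the stretch of the path in which the bonds change lies before the transition state. The bonds to look at are C8-C7 and S6-C3: 34% of the way along the stretch of the path in which the bonds change, the electronic energy at B3LYP-D3(BJ)/def2-SVP in the gas phase lies 11.9 kcal/mol above the complex of the two partners; C8-C7 measures 2.21 Å (bond order 0.30), S6-C3 measures 2.85 Å (0.20). How high is the barrier? The calculation gives a barrier that comes to 11.9 kcal/mol above the complex of the two partners, in electronic energy at B3LYP-D3(BJ)/def2-SVP in the gas phase. Beside it stands a barrier that comes to 13.7 kcal/mol above the complex of the two partners, in electronic energy at ωB97M-V/def2-TZVP//B3LYP-D3(BJ)/def2-SVP in the gas phase. How far have the two forming bonds come at the transition state? At the transition state the two forming bonds stand, on average, at 26% of their change in bond order; under 40% counts as early and over 60% as late, so it is early; the per cent of the stretch measures something else, the place on the way. Along the path the bonds change in one stage.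

How do C8-C7 and S6-C3 stand beyond the transition state? 73% of the way along the stretch of the path in which the bonds change, the electronic energy at B3LYP-D3(BJ)/def2-SVP in the gas phase lies 9.7 kcal/mol below the complex of the two partners; C8-C7 measures 1.60 Å (bond order 0.91), S6-C3 measures 2.48 Å (0.62). The path goes on beyond the point at 73% of that stretch: the energy there is still 22.5 kcal/mol above the minimum at the product end of the path. The step has a reaction energy of -32.2 kcal/mol between the minima at the two ends of the path, in electronic energy at B3LYP-D3(BJ)/def2-SVP in the gas phase. For steps of this kind the more reliable ωB97M-V/def2-TZVP puts the reaction energy about 10 kcal/mol lower than B3LYP-D3(BJ)/def2-SVP does, which would make it about -42 kcal/mol for this step.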